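The ring of atoms in which the bonds change can be read from the reaction as drawn: `C1C[N+:3]([O-:7])=[CH:8]C1.CC/[CH:2]=[N:9]/C>>CC[C@H:2]1[O:7][N:3]2CCC[C@@H:8]2[N:9]1C`. On the left stand two molecules. One is a ring of five atoms, three of them methylene carbons, in which N3 carries a formal positive charge, bears O7 with a formal negative charge, and is double-bonded to C8. The other is an open chain, in which C2 bears an ethyl group and is double-bonded to N9, and N9 bears a methyl group.

Which bonds must change to reach the right-hand side? C8-N9 forms and O7-C2 forms. C8-N3 drops to a single bond, and N9-C2 drops to a single bond. At the saddle point the reacting atoms O7, N3, C8, N9 and C2 form a ring of five atoms, and this transition state is exo. The step drawn here, read from left to right, is a 1,3-dipolar cycloaddition of a nitrone to an imine.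

At which level was this saddle point found? The saddle point and the minima on both sides were optimised at B3LYP-D3(BJ)/def2-SVP in the gas phase. Every other level named below is a single point on those geometries.

Two questions are open. What does going from the level of the geometries to each other level do to the barrier, and how high is the barrier at each of them? Unless something else is named, barriers are counted from the separated molecules and given in electronic energy, in the gas phase, at B3LYP-D3(BJ)/def2-SVP.

What does the dispersion term do to this saddle point? At B3LYP-D3(BJ)/def2-SVP, in electronic energy, the D3(BJ) dispersion term lowers the barrier, counted from the separated molecules, by 8.7 kcal/mol.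

The next change touches the basis set and leaves the rest of the level as it was. Going from B3LYP-D3(BJ)/def2-SVP to B3LYP-D3(BJ)/def2-TZVP//B3LYP-D3(BJ)/def2-SVP, in electronic energy in the gas phase, raises the barrier, counted from the separated molecules, by 4.9 kcal/mol.

Two levels remain, each with a functional and a basis set of its own. The first of them comes to this. Going from B3LYP-D3(BJ)/def2-SVP to M06-2X/6-31G(d)//B3LYP-D3(BJ)/def2-SVP, in electronic energy in the gas phase, moves the barrier, counted from the separated molecules, by 0.1 kcal/mol: the two values count as about the same. The second is the last of the shifts. Going from B3LYP-D3(BJ)/def2-SVP to ωB97X-D/6-311+G(d,p)//B3LYP-D3(BJ)/def2-SVP, in electronic energy in the gas phase, raises the barrier, counted from the separated molecules, by 3.6 kcal/mol.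

With the shifts settled, how high is the barrier itself, level by level? Keeping the structures of the saddle point and of the minima on both sides as B3LYP-D3(BJ)/def2-SVP gave them, the barrier in electronic energy above the separated molecules in the gas phase is 7.2 kcal/mol at B3LYP-D3(BJ)/def2-SVP, 15.9 kcal/mol at B3LYP/def2-SVP, 12.1 kcal/mol at B3LYP-D3(BJ)/def2-TZVP, 7.1 kcal/mol at M06-2X/6-31G(d) and 10.8 kcal/mol at ωB97X-D/6-311+G(d,p).

What separates the two ends of the step, with the saddle point set aside? The level of the geometries comes first, with a reaction energy of -21.1 kcal/mol between the separate, relaxed molecules of the two sides, in electronic energy at B3LYP-D3(BJ)/def2-SVP in the gas phase. Next in the same order stands a reaction energy of -13.1 kcal/mol between the separate, relaxed molecules of the two sides, in electronic energy at B3LYP/def2-SVP//B3LYP-D3(BJ)/def2-SVP in the gas phase. The calculation then places a reaction energy of -13.9 kcal/mol between the separate, relaxed molecules of the two sides, in electronic energy at B3LYP-D3(BJ)/def2-TZVP//B3LYP-D3(BJ)/def2-SVP in the gas phase. After it comes a reaction energy of -32.0 kcal/mol between the separate, relaxed molecules of the two sides, in electronic energy at M06-2X/6-31G(d)//B3LYP-D3(BJ)/def2-SVP in the gas phase. The last entry is a reaction energy of -23.2 kcal/mol between the separate, relaxed molecules of the two sides, in electronic energy at ωB97X-D/6-311+G(d,p)//B3LYP-D3(BJ)/def2-SVP in the gas phase.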